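Question: for the double hydrogen transfer that turns `[H]/[N:5]=[N:1]/C(C)(C)C[CH2:6][OH:7]` into `CC(C)(CC=O)NN`, how high is the barrier, and how much does that number move when the level of theory is changed while the structures are kept?

Answer. The bonds change in a ring of six reacting atoms at the saddle point: N1, N5, H7, O7, C6 and H6. With labels, the reaction is `[H]/[N:5]=[N:1]/C(C)(C)C[CH2:6][OH:7]>>CC(C)(C[CH:6]=[O:7])[NH:1][NH2:5]`. In the reactant, N1 and N5 are joined by a double bond, and N1 sits on the quaternary carbon that carries two methyl groups. A methylene group links that carbon to C6, which carries H6 and the hydroxyl oxygen O7, and O7 carries H7. In the product, the former H6 stands on N1 and the former H7 stands on N5. Two bonds form, N1-H6 and N5-H7. Two bonds break, C6-H6 and O7-H7. C6-O7 rises to a double bond, giving the aldehyde group, and N1-N5 drops to a single bond, giving the hydrazine group. The alcohol end hands over two hydrogen atoms, and the nitrogen-nitrogen double bond takes them up within the same molecule.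

The structures alone give no height for such a step, and an energy needs a convention. For what comes next, unless something else is named, an energy here is an electronic energy at B3LYP-D3(BJ)/def2-SVP in the gas phase, and a barrier is counted from the minimum at the reactant end of the path. The saddle point and the minima on both sides of it were optimised at that level, and every other level named below is a single point on those structures.

What does the geometry's own level give? The climb from the reactant minimum appears as a barrier in electronic energy above the minimum at the reactant end of the path at B3LYP-D3(BJ)/def2-SVP in the gas phase that comes to 37.7 kcal/mol. Across the whole step the calculation finds a reaction energy of -2.8 kcal/mol in electronic energy between the minima at the two ends of the path at B3LYP-D3(BJ)/def2-SVP in the gas phase.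

What remains when the dispersion term is left out and the basis set is kept? The single points yield a barrier in electronic energy above the minimum at the reactant end of the path at B3LYP/def2-SVP//B3LYP-D3(BJ)/def2-SVP in the gas phase that comes to 38.1 kcal/mol. As for the shift, set against B3LYP-D3(BJ)/def2-SVP, B3LYP/def2-SVP//B3LYP-D3(BJ)/def2-SVP moves the barrier, counted from the minimum at the reactant end of the path, by 0.4 kcal/mol, which counts as about the same, both in electronic energy in the gas phase. Between the two end points this level has a reaction energy of -3.2 kcal/mol in electronic energy between the minima at the two ends of the path at B3LYP/def2-SVP//B3LYP-D3(BJ)/def2-SVP in the gas phase.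

What do the two levels with the triple-zeta basis set say? The next one in turn returns a barrier in electronic energy above the minimum at the reactant end of the path at M06-2X/def2-TZVP//B3LYP-D3(BJ)/def2-SVP in the gas phase that comes to 46.4 kcal/mol. In comparison, set against B3LYP-D3(BJ)/def2-SVP, M06-2X/def2-TZVP//B3LYP-D3(BJ)/def2-SVP raises the barrier, counted from the minimum at the reactant end of the path, by 8.7 kcal/mol, both in electronic energy in the gas phase. The step itself comes with a reaction energy of -1.8 kcal/mol in electronic energy between the minima at the two ends of the path at M06-2X/def2-TZVP//B3LYP-D3(BJ)/def2-SVP in the gas phase.

The remaining level delivers a barrier in electronic energy above the minimum at the reactant end of the path at ωB97M-V/def2-TZVP//B3LYP-D3(BJ)/def2-SVP in the gas phase that comes to 45.1 kcal/mol. Its end points are separated by a reaction energy of -2.5 kcal/mol in electronic energy between the minima at the two ends of the path at ωB97M-V/def2-TZVP//B3LYP-D3(BJ)/def2-SVP in the gas phase. For the barrier, set against B3LYP-D3(BJ)/def2-SVP, ωB97M-V/def2-TZVP//B3LYP-D3(BJ)/def2-SVP raises the barrier, counted from the minimum at the reactant end of the path, by 7.4 kcal/mol, both in electronic energy in the gas phase.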